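`NC(O)([C:4](O)=[O:5])[C:6](N)([OH:3])[CH3:1]`

The bonds to make and break all lie among C1, C4, C6, O3, O5 and H3, in this reaction: `NC(O)([C:4](O)=[O:5])[C:6](N)([OH:3])[CH3:1]>>NC(O)([C:4](O)([OH:5])[CH3:1])[C:6](N)=[O:3]`. The bonds that change in this step: a carbon-carbon bond forms, a hydrogen-oxygen bond forms, a carbon-carbon bond breaks, a hydrogen-oxygen bond breaks, a carbon-oxygen single bond becomes a double bond and a carbon-oxygen double bond becomes a single bond; the members of its class, steps that start from one molecule, drawn from two public data sets and recomputed here, share this pattern. The class takes in which changing bonds share an atom and leaves out all else in a structure; in size the members go up to 10 non-hydrogen atoms.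

What is the starting molecule? It is a carboxylic acid with four carbons in a row: C1, C6, an unlabelled central carbon and C4. C4 is the acid carbon, and it bears the double-bonded O5, a hydroxyl group and the central carbon. The central carbon carries an amino group and a hydroxyl group. What sits on C6? Four groups: the methyl carbon C1, an amino group, the central carbon and the hydroxyl oxygen O3, which holds H3. Neither side of the reaction carries a formal charge.

Now take the changes by their labels. C1-C6 breaks and the methyl group passes to C4, where C4-C1 forms. O3-H3 breaks and H3 passes to O5, where O5-H3 forms. C6-O3 rises to a double bond, and C4-O5 drops to a single bond. How are the six reacting atoms linked at the saddle point? They form a ring of six atoms there.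

What is new in the product? C4 now bears the methyl group and two hydroxyl groups, one of them made of O5 and H3, and C6 has become the carbon of a primary amide, with O3 as its carbonyl oxygen.

Counted from the minimum at the reactant end of the path: electronic energies, gas phase, geometries from B3LYP-D3(BJ)/def2-SVP throughout. This step's barrier is 55.1 kcal/mol at B3LYP-D3(BJ)/def2-SVP and 60.9 kcal/mol at ωB97M-V/def2-TZVP: it moves by +5.8 kcal/mol. The class's own record, 178 steps computed alike: a median move of +4.3 kcal/mol, eight of ten from +1.9 kcal/mol to +7.0 kcal/mol: this step lies inside that span. What carries over to a next step computed alike is the barrier at B3LYP-D3(BJ)/def2-SVP plus the class's median, with an allowance of 2.7 kcal/mol, as an estimate of the barrier at ωB97M-V/def2-TZVP: it held in eight of ten or more of these steps. Taken as it is, this step's barrier at B3LYP-D3(BJ)/def2-SVP misses the one at ωB97M-V/def2-TZVP by 5.8 kcal/mol; the sum with the median, 59.4 kcal/mol, is 1.5 kcal/mol off, within the allowance. This step is one of the 178 steps counted.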